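`CO[C@H:9]1[CH:7]=[C:3](OC(C)(C)C)[C:2]1=O`

A methoxy group and a hydrogen sit on C9, the one saturated carbon of the ring, and C9 is also the one stereocentre of the reactant. Its two ring neighbours are C7, which carries a hydrogen, and C2, the carbonyl carbon. C3 stands between C2 and C7, bears the tert-butoxy group and is joined to C7 by the ring's double bond. These four carbons make a four-membered ring, with the two oxygen substituents on C9 and C3, two atoms that share no bond.

The reaction as drawn is `CO[C@H:9]1[CH:7]=[C:3](OC(C)(C)C)[C:2]1=O>>CO/[CH:9]=[CH:7]/[C:3](OC(C)(C)C)=[C:2]=O`.

What is lost on the way to the right-hand structure? The ring. C2 and C9 share no bond in the product, so C2-C9 breaks, and it is the one bond that does. No new bond joins atoms that were apart, and both oxygen substituents stay in place: the methoxy group on C9, the tert-butoxy group on C3.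

What becomes of the remaining ring bonds? C2-C3 rises to a double bond, so C2 ends with two double bonds, one to C3 and one to its oxygen: the product is a ketene. C7-C9 rises to a double bond as well, and C3-C7 drops to a single bond. The open chain runs from C9 through C7 and C3 to C2, with the methoxy group and C3 on opposite sides of the C7-C9 double bond as drawn, and the stereocentre is gone.

Does either side carry a formal charge? Neither does, and reactant and product are isomers, so the drawn step is one molecule reorganising its own bonds.

How high is the pass from the ring to the open chain?

No structure was relaxed in a solvent: each number there rests on single points at the gas-phase geometries and is set against the gas phase; energies are electronic, at B3LYP-D3(BJ)/def2-SVP, the barrier counted from the minimum at the reactant end of the path; 0.5 kcal/mol or less counts as about the same.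

For this opening of the ring the calculation finds a barrier of 25.0 kcal/mol in the gas phase.

For acetonitrile, the conductor-like model leaves the barrier unchanged to the tenth of a kcal/mol; SMD raises it by 0.3 kcal/mol: both count as about the same as in the gas phase.

For toluene, the conductor-like model leaves the barrier unchanged to the tenth of a kcal/mol; SMD raises it by 0.4 kcal/mol: both count as about the same as in the gas phase.

Between the two solvents in the conductor-like model the barrier differs by 0.0 kcal/mol, which counts as about the same.

The charges are IAO charges.

The labelled atoms are the four ring carbons C2, C3, C7 and C9 as drawn: C2-C9 breaks, C2-C3 and C7-C9 rise to double bonds, and C3-C7 drops to a single bond.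

At the transition state the labelled atoms bear 0.11 e less charge, signs aside, than at the reactant end of the path.

Take 100 steps computed alike whose labelled atoms bear over 0.10 e less charge, signs aside, at the transition state: acetonitrile in the conductor-like model lowers the barrier in 31 of them, leaves it about the same in 35 and raises it in 34; this step is among the 35 with about the same barrier; in SMD acetonitrile leaves this step's barrier about the same.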